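In `CC(C)C(C)(C)[C:2]#[CH:6].C[S:5][OH:3]>>CC(C)C(C)(C)/[CH:2]=[CH:6]/[S@@:5](C)=[O:3]` the two alkyne carbons differ in what they carry: C6 is the terminal carbon and bears one hydrogen, while C2 bears a quaternary carbon with two methyl groups and an isopropyl group on it. This quaternary carbon carries no hydrogen of its own. The hydrocarbon is a terminal alkyne with no other functional group. Its partner is methanesulfenic acid, in which S5 has two bonds as drawn, one to a methyl carbon and one to O3, and O3 carries the hydrogen H3. Five atoms take part in the change: C2, C6, S5, O3 and H3. In the step as drawn, O3-H3 breaks, C2-H3 forms at the inner alkyne carbon, and C6-S5 forms at the terminal carbon. What is new in the product is a carbon-carbon double bond in place of the triple bond, drawn in the (E) form. C2 now bears the former H3 beside the quaternary carbon, C6 bears S5 beside its own hydrogen, and S5 is a stereogenic sulfur carrying the methyl group and a doubly bonded O3. Of this reaction's class 30 reactions are computed by us and summarised on a card (the numbers of one class's reactions, counted together); each is, as drawn, a syn addition of a sulfenic acid to an alkyne over five centres, giving the vinyl sulfoxide; without exception they pair a terminal alkyne with methanesulfenic acid or another sulfenic acid; of each the card counts the path that forms the new stereogenic double bond in the (E) form; their size: 6 to 12 non-hydrogen atoms in all. The level is ωB97M-V/def2-TZVP//B3LYP-D3(BJ)/def2-SVP in the gas phase, the energies are electronic, and a barrier counts from the separated molecules. The card's median barrier is 14.8 kcal/mol, and eight of ten of its barriers lie between 10.9 kcal/mol and 16.9 kcal/mol. The card's test on itself: each member is left out in turn and given the median of the others; the mean absolute error is 1.7 kcal/mol, and 60% of the estimates lie within two kcal/mol. Left out in its turn, this reaction is given 14.7 kcal/mol. This reaction's barrier from the calculation itself is 15.7 kcal/mol. The range of eight in ten of the card's barriers has this one inside it. By 1.0 kcal/mol the estimate is too low: a miss smaller than the card's mean error, 1.7 kcal/mol. At the saddle point, in eight of ten of the card's reactions C2-H3 measures between 1.43 Å and 1.56 Å; the card's estimate is 1.46 Å, the calculated length 1.43 Å; in eight of ten of the card's reactions C6-S5 measures between 2.31 Å and 2.37 Å; the card's estimate is 2.33 Å, the calculated length 2.35 Å; in eight of ten of the card's reactions O3-H3 measures between 1.10 Å and 1.17 Å; the card's estimate is 1.16 Å, the calculated length 1.18 Å.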